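The forecaster's first thought on `CC1=CC[C@]2(C)[C@H]([C@@H]([OH:8])C(C(C)=C2CC1)=O)C.[n+:7]1([C:4](=O)C(C)C)ccc(cc1)N1CCCC1.O=C(C)[O-:1]>>[C@H]1([C@H](C)[C@]2(CC=C(CCC2=C(C)C1=O)C)C)[O:8][C:4](=O)C(C)C.[OH:1]C(C)=O.c1(N2CCCC2)cc[n:7]cc1`: this should be a step in which charge is neutralised. The change drawn is an acyl transfer from an acyl pyridinium ion to an alcohol, with a carboxylate taking the proton. The forecaster was given the structures, the changing bonds, the method and the questions, and no number. As drawn, the substrate carries O8 on a ring carbon next to the ketone, and in the cation C4 is bonded to N7, the ring nitrogen with the formal positive charge. In the products C4 is bonded to O8 and the former H8 sits on O1.

The forecaster reasoned that separating charge would cost energy, but that this step would neutralise charge instead. It reasoned that proton transfer to acetate would make O8 alkoxide-like just as it reached C4. That should keep the barrier down. Two effects should push the other way. The forecaster argued that the pyrrolidino donor would stabilise the acylpyridinium and make C4 less electrophilic. The isobutyryl branch next to C4 should obstruct the approach of O8. The forecaster thought the substrate would add hindrance as a secondary alcohol flanked by a ketone and by a carbon bearing a methyl group next to a quaternary centre. The ketone should also make O8 slightly less nucleophilic, though more acidic.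

For the geometry, the forecaster pictured one step with a transition state near a tetrahedral carbon. It assumed that the pyridine would be a good leaving group once negative charge built on the oxygens. It inferred that the tetrahedral species would hardly be a minimum. C4-N7 should therefore be clearly stretched at the highest point, while O8-C4 should be long.

The origin of both energies and geometries is OrbMol v2 (a neural network potential). The potential imitates ωB97M-V/def2-TZVPD. A small network taught on like steps at the potential's target DFT level adjusted the electronic energies and left the geometries unchanged. Energies come in here: values are gas-phase electronic energy, counted from the minimum at the start of the path; at the reactant end the molecules form a single complex. How high is the step? The calculation lands on a barrier of 8.6 kcal/mol. The blind guess of 14.0 kcal/mol for the barrier proved 5.4 kcal/mol too high. For the overall step there is a reaction energy that comes to -12.1 kcal/mol from the first minimum to the last, the products staying together as one complex. Just one starting conformer and arrangement of the partners was followed.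

The bond orders are Wiberg's, taken from GFN2-xTB. For H8, the computed structure shows an O8-H8 separation of 1.21 Å at the saddle point and an H8-O1 distance of 1.20 Å at the saddle. Alongside that stand O8-H8 with a bond order of 0.40 and H8-O1 with a bond order of 0.43. For comparison, note an O8-H8 length of 1.00 Å at the reactant end and an H8-O1 distance of 0.98 Å at the path's end.

Now the bond to the pyridine nitrogen, with C4-N7 with a bond order of 0.81 at the saddle. For its length, the calculation shows C4-N7 measuring 1.47 Å at the path's start and a C4-N7 distance of 1.54 Å at the saddle point. The guess of 1.80 Å for C4-N7 ended up 0.26 Å too long.

The new bond at O8 remains. Its entry in my notes is O8-C4 with a bond order of 0.31. The computed pair of lengths is an O8-C4 distance of 1.37 Å at the end of the path and an O8-C4 distance of 1.99 Å in the transition structure. The forecast of 1.65 Å for O8-C4 proved 0.34 Å too short. Zero-point energy is not part of the electronic energies, and a hydrogen moves in this step. At the end of this path the pyridine has left the carbon; a shallow tetrahedral adduct on the way is not ruled out at the reference level.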